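`N#Cc1ccc(/[CH:9]=[O+:3]/[BH3-:6])cc1`

Start with the drawing. The carbonyl carbon C9 carries one hydrogen and an aryl ring, and that ring has a cyano group para to C9. The carbonyl oxygen O3 carries a borane unit, in which boron B6 holds three hydrogens, H6 among them. As drawn, O3 bears a formal plus charge and B6 a formal minus charge. The reaction as drawn is `N#Cc1ccc(/[CH:9]=[O+:3]/[BH3-:6])cc1>>N#Cc1ccc([CH2:9][O:3][BH2:6])cc1`.

As drawn, from left to right, this step is a hydride shift from boron to carbon in the Lewis adduct of a borane and a carbonyl compound.

H6 moves from B6 to C9, so H6-C9 forms and B6-H6 breaks. C9-O3 drops to a single bond. In the product C9 carries two hydrogens, and neither O3 nor B6 bears a formal charge.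

The forecaster reasoned that the cyano group would pull density out of the ring and make C9 hungrier for hydride. That pull should bring the barrier down. The forecaster judged that bending B6-H6 toward C9 would be the main source of any barrier. From these structures one would expect an easy shift. The forecaster reasoned that a weak dative oxygen-boron contact and a boron-hydrogen bond would be traded for a strong oxygen-boron single bond and a new carbon-hydrogen bond. The only expected cost would be the pi part of the carbon-oxygen bond. The reaction energy should be strongly negative.

To put numbers on this, energies are given in electronic energy at ωB97M-V/def2-TZVP//B3LYP-D3(BJ)/def2-SVP in the gas phase, unless something else is named, and a barrier is counted from the reactant at its lowest located minimum. The calculation gives a 13.3 kcal/mol barrier in electronic energy above the reactant at its lowest located minimum at ωB97M-V/def2-TZVP//B3LYP-D3(BJ)/def2-SVP in the gas phase.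

The blind forecast of 8.0 kcal/mol for the barrier in electronic energy above the reactant at its lowest located minimum at ωB97M-V/def2-TZVP//B3LYP-D3(BJ)/def2-SVP in the gas phase came out 5.3 kcal/mol too low.

A chemist planning a reaction may want other kinds of energy. With zero-point energy included, the step has a 12.4 kcal/mol barrier in electronic energy with zero-point energy above the reactant at its lowest located minimum at ωB97M-V/def2-TZVP//B3LYP-D3(BJ)/def2-SVP in the gas phase.

The enthalpy of activation is the heat a mole of reactant has to take up at constant pressure to reach the saddle point. Here the step shows a 12.0 kcal/mol barrier in enthalpy above the reactant at its lowest located minimum at ωB97M-V/def2-TZVP//B3LYP-D3(BJ)/def2-SVP in the gas phase. Put as a shift, going from electronic energy to enthalpy at B3LYP-D3(BJ)/def2-SVP in the gas phase lowers the barrier, counted from the reactant at its lowest located minimum, by 1.3 kcal/mol.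

Free energy comes next, with a 12.6 kcal/mol barrier in free energy (harmonic, 1 atm) above the reactant at its lowest located minimum at ωB97M-V/def2-TZVP//B3LYP-D3(BJ)/def2-SVP in the gas phase. The low-mode treatment gives a 12.7 kcal/mol barrier in free energy (low modes after Grimme, 1 atm) above the reactant at its lowest located minimum at ωB97M-V/def2-TZVP//B3LYP-D3(BJ)/def2-SVP in the gas phase. Moving to the molar standard state, the harmonic treatment gives a 12.6 kcal/mol barrier in free energy (harmonic, 1 M) above the reactant at its lowest located minimum at ωB97M-V/def2-TZVP//B3LYP-D3(BJ)/def2-SVP in the gas phase. That standard state with the low-mode treatment carries a 12.7 kcal/mol barrier in free energy (low modes after Grimme, 1 M) above the reactant at its lowest located minimum at ωB97M-V/def2-TZVP//B3LYP-D3(BJ)/def2-SVP in the gas phase.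

Where does the count begin? Starting from the end of the path itself, the step has a 13.3 kcal/mol barrier in electronic energy above the minimum at the reactant end of the path at ωB97M-V/def2-TZVP//B3LYP-D3(BJ)/def2-SVP in the gas phase.

Now for where the step leads. The path also carries a reaction energy in electronic energy between the minima at the two ends of the path at B3LYP-D3(BJ)/def2-SVP in the gas phase that comes to -34.0 kcal/mol. The step ends with a reaction energy in electronic energy between the minima at the two ends of the path at ωB97M-V/def2-TZVP//B3LYP-D3(BJ)/def2-SVP in the gas phase that comes to -37.0 kcal/mol. The relaxed molecules show a reaction energy in electronic energy between the separate, relaxed molecules of the two sides at ωB97M-V/def2-TZVP//B3LYP-D3(BJ)/def2-SVP in the gas phase that comes to -37.0 kcal/mol.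

The blind forecast of -38.0 kcal/mol for the reaction energy in electronic energy between the separate, relaxed molecules of the two sides at ωB97M-V/def2-TZVP//B3LYP-D3(BJ)/def2-SVP in the gas phase came out 1.0 kcal/mol too low, which counts as a hit.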